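The structure is `Cc1nc2ccccc2n1Cc1ccc(CNC(=O)[C@H:3]([OH:7])[C@@H:4](O)[C:8]([N:5]2[CH2:1]CC[C@@H:6]2[c:2]2ccccn2)=[O:9])s1`. Read from its far end, a benzimidazole ring carries a methyl group on the carbon between its nitrogens, and one of those nitrogens leads through a methylene group to a thiophene ring. The other carbon beside the thiophene sulfur bears a further methylene group, which leads through a secondary amide to a chain of hydroxyl-bearing carbons, C3 and C4. H7 is the hydroxyl hydrogen on C3. C4 is bonded to the carbonyl carbon C8, which holds O9 and N5, the nitrogen of a pyrrolidine ring. Within that ring, N5 is bonded to the methylene carbon C1 and to the methine carbon C6, and C6 carries a pyridine ring through C2, the carbon beside the pyridine nitrogen.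

The step is a turn around the carbon-nitrogen bond in a tertiary amide. The moving bond is C8-N5, with O9 and C4 on its carbon and C1 and C6 on its nitrogen, while the hydroxyl group on C3 and the pyridine ring lie beside it. OrbMol v2 (a neural network potential) gave energies and geometries.

The drawing leaves several matters open. Which ring carbon shares the side of O9 at each point? How far does the bond stretch, and does N5 keep its three bonds in one plane? Where does H7 go once the carbonyl group swings away? Which neighbouring bonds turn along with the moving one? What does the passage cost?

The side of O9 is held by C6 at the start and by C1 at the end. At the start the torsion O9-C8-N5-C1 is about -170°, at the transition state 88°, at the end about -10°. The torsion O9-C8-N5-C6 is about -5° at the start, -37° at the saddle and about -155° at the end. C8-N5 is 1.34 Å at the start, 1.44 Å at the transition state and 1.37 Å at the end. At the start the sum of the three bond angles at N5 is 359°, at the saddle point about 335°, at the end 353°. On the carbon of the moving bond, the attached atoms give the next readings. At the saddle point C8-O9 is 1.20 Å; it is 1.24 Å at the start and 1.21 Å at the end. C8-C4 runs from 1.53 Å at the start to 1.53 Å at the saddle and to 1.54 Å at the end.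

The hydroxyl group on C3 supplies two contacts. At the start H7···O9 is 1.8 Å, at the saddle point 3.8 Å, at the end 3.3 Å. The contact H7···N5 moves from 3.6 Å at the start to 2.0 Å at the transition state and to 2.2 Å at the end.

Beyond the moving bond, the group joined through C4-C8 turns as well. At the saddle point the dihedral angle C3-C4-C8-O9 comes to -149°; it is about 60° at the start and about -90° at the end. On the pyrrolidine side, a turn about C6-C2 comes with the motion.

The energies come last. Barriers start from the starting form, as gas-phase electronic energy. The passage requires a climb of 22.9 kcal/mol to the saddle point. The barrier comes from one initial conformer. The step ends 9.3 kcal/mol above its start. The same profile contains a barrier of 13.6 kcal/mol for the way back. The potential imitates ωB97M-V in def2-TZVPD. One further path remains outside this profile. Just one of the two ways over the top was computed.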